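What happens to the bonds in the step `FC(F)C[C:2]#[CH:7].Cl[B:4](Cl)[Cl:8]>>FC(F)C/[C:2](=[CH:7]/[B:4](Cl)Cl)[Cl:8]`, and where does the shift of its barrier stand in its class?

As drawn, from left to right, this step is a haloboration of an alkyne, boron and the halogen adding to one side over four centres.

The bonds to be made are C7-B4 and C2-Cl8, and the bond to be broken is B4-Cl8. One molecule, `[CH:7]#[C:2]CC(F)F`, is a terminal alkyne with a chain of four carbons: C7 is the alkyne end and carries one hydrogen, and C2 is the inner alkyne carbon, joined to a methylene group that leads on to a carbon bearing two fluorines and one hydrogen. The other molecule, `Cl[B:4](Cl)[Cl:8]`, is boron trichloride, in which B4 carries three chlorines, Cl8 among them. Cl8 leaves B4 and passes to C2, while B4 bonds to C7. C7-C2 is drawn as a triple bond in the alkyne and as a double bond in the product, `FC(F)C/[C:2]([Cl:8])=[CH:7]/[B:4](Cl)Cl`. In that product C7 carries its hydrogen and a boron with two chlorines, and C2 carries Cl8 and the methylene group. Across the double bond, the methylene carbon stands trans to B4, and Cl8 stands cis to it.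

As its zero a barrier has the separated molecules; the geometries are those optimised in the gas phase, and a solvent model enters by single-point energies on them; the level is B3LYP-D3(BJ)/def2-SVP throughout, and the kind of energy is electronic. This step has a barrier of 9.8 kcal/mol in the gas phase and one of 4.8 kcal/mol in a conductor-like polarizable continuum model of acetonitrile, and the shift is -5.0 kcal/mol. With 56 steps of this class counted, the shifts centre on a median of -3.3 kcal/mol, with eight of ten inside -5.6 kcal/mol to -1.0 kcal/mol; this step, itself counted, lies within that span. As for a further step of this class, to get the barrier in the conductor-like model of acetonitrile, take 3.3 kcal/mol off the one in the gas phase, the margin being 2.3 kcal/mol (so far does the span reach from its median); the margin tells how well the one medium's barrier can stand in for the other's, nothing on the continuum model's accuracy; at 2.3 kcal/mol the margin is over half of the median's 3.3 kcal/mol: the rule says which way the barrier shifts rather than how far. With this step's own numbers the rule reads 9.8 kcal/mol less 3.3 kcal/mol, or 6.5 kcal/mol, beside 4.8 kcal/mol computed in the conductor-like model of acetonitrile, and that leaves 1.7 kcal/mol, inside the margin; had nothing been taken off, 5.0 kcal/mol would lie between the two.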